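An ester flanks the moving bond of case A, `[c:6]1([o:7]nc([c:4]1C(=O)[O:8]C)NCCCNc1ccnc2cc(ccc12)Cl)-[c:5]1[cH:9]ccc[c:2]1[F:3]`, where C6-C5 joins an isoxazole ring to a fluorinated phenyl ring. Of the four atoms beside the axis of case A, O7 is bare, C4 bears an acyl carbon, C9 bears a hydrogen and C2 bears a fluorine. An amide stands in the same place in case B, `c1c(cc(F)c(c1)N[C:10]([c:17]1[n:11](-[c:12]2[cH:13]c3ccccc3c[c:16]2F)[n:18]c(c1)C(F)(F)F)=[O:14])C1=NCCN1C`, where N11-C12 joins a pyrazole ring to a fluorinated naphthalene. Next to the axis of case B, N18 is bare, C17 bears an acyl carbon, C13 bears a hydrogen and C16 bears a fluorine. The flanking groups keep the same arrangement in both drawings, with the acyl-bearing carbon on the azole side of each axis. A neural network potential named OrbMol v2 gave both geometries and energies. The differences at the moving part lie in the bare atom, an oxygen at O7 and a nitrogen at N18, in the axis itself, which leaves a ring carbon in case A and a ring nitrogen in case B, and in the acyl group, a methyl ester against an amide. Beyond the flanking groups, C13 lies beside a ring-fusion carbon of the naphthalene, whereas C9 belongs to a single benzene ring. These molecules differ in more than the groups next to the axis. Case A carries a diaminopropane chain ending in a chloroquinoline on its isoxazole, while case B carries a trifluoromethyl group on its pyrazole and, on its amide nitrogen, a fluorophenyl ring bearing an imidazoline. The step, each time, is a rotation around the bond linking two aromatic rings, through the plane. Going through the plane brings C4 of case A past C9 and O7 past C2. The twist of one ring against the other of case A goes from about 35° at the start to 10° in the transition structure and to about 50° at the end. The torsion angle C4-C6-C5-C2 of case A is -168° at the transition state. In the ester on C4, O8 is the methoxy oxygen, and H9 is the hydrogen on C9. At the saddle point, where C4 of case A meets C9, O8···H9 is down to 1.98 Å. F3 is the fluorine on C2. Where O7 of case A passes C2, the nearest approach is O7···F3 at 2.48 Å. At the saddle point C6-C5 of case A comes to 1.48 Å; it is 1.47 Å at the start and 1.47 Å at the end. At the start the angle O7-C6-C5 of case A is 117°, at the saddle point 114°, at the end 116°. Values are gas-phase electronic energy, counted from the starting minimum. The profile of case A gives a 4.5 kcal/mol barrier for case A. One starting conformer of each molecule was followed. Counted from the start, the final form of case A is 1.2 kcal/mol higher. The same profile assigns 3.3 kcal/mol for the reverse step of case A. The potential approximates ωB97M-V in def2-TZVPD. Case B takes the same kind of path. Going through the plane brings C17 of case B past C13 and N18 past C16. At the saddle point the twist of one ring against the other of case B comes to 4°; it is about 50° at the start and about 55° at the end. O14 is the carbonyl oxygen of the amide, and H13 is the hydrogen on C13. Where C17 of case B passes C13, O14···H13 closes to 2.16 Å in the transition structure. The group joined through C10-C17 of case B turns as well. Case B then presents a climb of 10.9 kcal/mol to the saddle point for case B. The end of case B lies at 0.2 kcal/mol against the start, which counts as level. Each molecule has one located transition state here, and others may exist. Ester and amide cases can now be set side by side on that common zero. The barrier of case B is 6.4 kcal/mol higher than that of case A.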